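The ring of atoms in which the bonds change has five members at the transition state of `COc1ccc([N:3]=[N+:6]=[N-:4])cc1.C1[CH:2]=[CH:1]1>>COc1ccc([N:3]2[N:6]=[N:4][C@H:1]3C[C@@H:2]23)cc1`: N3, N6 and N4 of the azide and C1 and C2 of the alkene. On the left stands an aryl azide, whose chain of three nitrogens is drawn with N3 on a carbon of the benzene ring, N6 in the middle with a formal positive charge, and N4 at the free end with a formal negative charge. A methoxy group stands para to N3 on the benzene ring. The partner is cyclopropene, a three-membered ring of C1, C2 and one unlabelled methylene carbon, with C1 and C2 each bearing one hydrogen and joined by the double bond of that ring. The two end nitrogens of the chain are the atoms that bond to the carbons: N3 to C2 and N4 to C1. N3-C2 and N4-C1 are the two new bonds, and both form in the same step. C2-C1 drops to a single bond, and N3-N6 drops to a single bond as well. N6-N4 is drawn as a double bond on both sides of the arrow. Formal charges stand on no atom of the product. The product is a bicycle: a five-membered ring of N3, N6, N4, C1 and C2 shares the C2-C1 edge with a three-membered ring completed by the methylene carbon. N3 keeps the aryl group and bears three single bonds: to the arene carbon, to N6 and to C2. The methylene carbon stays bonded to C1 and C2, so the three-membered ring of the alkene stays in the product. Every atom of the two reactants stands in the product, and nothing is lost.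

Energies are electronic, at B3LYP-D3(BJ)/def2-SVP; the barrier is counted from the complex of the two partners; each number in a solvent rests on single points at the gas-phase geometries and is set against the gas phase; 0.5 kcal/mol or less counts as about the same. The calculation gives the step a barrier of 14.0 kcal/mol in the gas phase. The methylene carbon lies outside the five reacting atoms. Acetonitrile raises the barrier by 0.3 kcal/mol in the conductor-like model and lowers it by 0.5 kcal/mol in SMD: both count as about the same as in the gas phase. N3 is the end of the chain that carries the aryl group, and N4 is the end that carries no substituent. Toluene raises the barrier by 0.2 kcal/mol in the conductor-like model and lowers it by 0.8 kcal/mol in SMD: the first counts as about the same as in the gas phase. C1 and C2 each keep their hydrogen in the product. Acetonitrile and toluene leave the barrier about where the other does, 0.1 kcal/mol apart, both in the conductor-like model. By charge is meant the IAO charge. The labelled atoms are the three azide nitrogens N3, N6 and N4 and the two alkene carbons C1 and C2, at which N3-C2 and N4-C1 form, N3-N6 and C2-C1 each drop to a single bond, and N6-N4 stands as a double bond as drawn on both sides. At the transition state the labelled atoms bear 0.20 e less charge, signs aside, than at the reactant end of the path. Of every 100 steps computed alike whose labelled atoms bear over 0.10 e less charge, signs aside, at the transition state, acetonitrile in the conductor-like model lowers the barrier in 31, leaves it about the same in 36 and raises it in 33: this step is one of the 36 with about the same barrier; in SMD acetonitrile leaves this step's barrier about the same.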